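`C/[C:6](N)=[C:1](/N)[CH2:4][C:9](=O)O`

In both reactions the carbonyl carbon C9 sits on the methylene carbon C4 of a three-carbon frame, C4, C1 and C6. C1 carries an amino group, and C6 carries an amino group and a methyl group. The hydroxy member starts from `C/[C:6](N)=[C:1](/N)[CH2:4][C:9](=O)O` and ends as `[CH2:4]=[C:1](N)[C:6](C)(N)[C:9](=O)O`, while the hydrogen member starts from `C/[C:6](N)=[C:1](/N)[CH2:4][CH:9]=O` and ends as `[CH2:4]=[C:1](N)[C@@:6](C)(N)[CH:9]=O`. In each case C9 moves across the frame: C4-C9 breaks, a new bond C6-C9 forms, C1-C6 drops to a single bond and C4-C1 rises to a double bond. The reacting atoms form a ring of four atoms at the transition state. The two reactions differ in one group, the one on C9, which is a hydroxy group in one member and a hydrogen in the other. That group stands on the very atom at which one bond forms and another breaks.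

The forecaster pictured C6 reaching for C9 as the bond to C4 loosened. The forecaster reasoned that a hydroxy group on C9 would donate its lone pair into the carbonyl and make C9 less electrophilic. The forecaster argued that the hydroxy member would surrender part of its stabilisation once C9 became tetrahedral-like at the crossing. The formyl carbon of the hydrogen member should have no such donor, and it should accept the incoming bond from C6 more willingly. The forecaster thought the frame with its amino groups would partly blunt the donor effect. The forecaster concluded that the hydrogen member would have the lower barrier by a moderate margin.

Barriers are counted from the minimum at the reactant end of the path; unless something else is named they are given in electronic energy, in the gas phase, at ωB97M-V/def2-TZVP//B3LYP-D3(BJ)/def2-SVP. The blind forecast that the hydrogen member would have the lower barrier holds: the barrier in electronic energy above the minimum at the reactant end of the path at ωB97M-V/def2-TZVP//B3LYP-D3(BJ)/def2-SVP in the gas phase for the hydroxy member, 52.6 kcal/mol, is higher than that for the hydrogen member, 44.9 kcal/mol. From one member to the other, the barrier in electronic energy above the minimum at the reactant end of the path at ωB97M-V/def2-TZVP//B3LYP-D3(BJ)/def2-SVP in the gas phase of the hydroxy member lies 7.7 kcal/mol above that of the hydrogen member. The blind forecast of 3.0 kcal/mol for the gap by which the hydrogen member would lie below the other, both barriers taken in electronic energy above the minimum at the reactant end of the path at ωB97M-V/def2-TZVP//B3LYP-D3(BJ)/def2-SVP in the gas phase, came out 4.7 kcal/mol too small.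

For the transition states themselves, bond orders are Wiberg bond orders in the IAO basis and charges are IAO charges, at B3LYP-D3(BJ)/def2-SVP. The question at C9 starts with the forming bond. C6-C9 at the transition state of the hydrogen member, 1.83 Å, is longer than C9-C6 at the transition state of the hydroxy member, 1.72 Å. On the other side of C9, C4-C9 at the transition state of the hydrogen member, 1.82 Å, is longer than that bond at the transition state of the hydroxy member, 1.72 Å. Each member can then be read on its own. At the transition state of the hydrogen member, C6-C9 is further along than C4-C9, and at the transition state of the hydroxy member, C4-C9 is less advanced than C9-C6. Along the path, the transition state is central in both members. On C9 itself, the charge on C9 at the transition state of the hydroxy member, 0.46 e, is more positive than that at the transition state of the hydrogen member, 0.21 e. At the two ends of the frame, the two members are about the same in the charge on C4 and the charge on C6, all at the transition state. Where the step ends, the reaction energy in electronic energy between the minima at the two ends of the path at ωB97M-V/def2-TZVP//B3LYP-D3(BJ)/def2-SVP in the gas phase for the hydroxy member, 1.1 kcal/mol, is lower than that for the hydrogen member, 2.5 kcal/mol.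

Does the barrier go along with the C4-C9 distance at the transition state?

In this pair the lower barrier in electronic energy above the minimum at the reactant end of the path at ωB97M-V/def2-TZVP//B3LYP-D3(BJ)/def2-SVP in the gas phase goes with the longer C4-C9 distance at the transition state.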